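The structures come first, with their groups as drawn: `O=[C:5]1[CH2:9][C:2](C(F)(F)F)=[CH:1][C@@H:3](c2ccccc2)[O:7]1>>O=[C:5]=[O:7].FC(F)(F)[C:2](=[CH2:9])/[CH:1]=[CH:3]\c1ccccc1`.

As drawn, from left to right, this step is a retro-hetero-Diels-Alder loss of carbon dioxide from a 3,6-dihydro-2-pyranone to a diene.

What sits on the ring atoms of the reactant? The molecule is a six-membered ring of five carbons and one oxygen, and all six ring atoms carry labels. C5 is the carbonyl carbon of a cyclic ester: it bears an oxygen by a double bond outside the ring and is bonded to the ring oxygen O7 and to C9. C9 is a methylene group, bonded to C5 and C2. C2 bears the trifluoromethyl group and stands in a double bond to C1, which bears one hydrogen. C3 bears one hydrogen and the phenyl group, is bonded to C1 and O7, and is the one stereocentre of the molecule.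

Which bonds are lost? Two bonds break: C9-C5 and C3-O7. Both are single bonds of the ring, and the two breaks cut the bonded pair C5 and O7 out of it. No bond forms between atoms that were unbonded.

What becomes of the other four ring bonds? O7-C5 rises to a double bond. C9-C2 rises to a double bond, and C1-C3 rises to a double bond. C2-C1 drops to a single bond. The trifluoromethyl group, the phenyl group and the carbonyl oxygen on C5 keep their places.

What is new in the products? Two molecules stand where one stood. C5 now bears two oxygens by double bonds, in carbon dioxide. The remaining four ring atoms make an open chain with a methylene end at C9. C3 now bears the phenyl group on a double bond and is no stereocentre any more, and C2 and the phenyl group are drawn cis across C1-C3.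

Counted from the reactant at its lowest located minimum; in this class one molecule passes through the saddle point; all at B3LYP-D3(BJ)/def2-SVP, geometries and harmonic frequencies too, as an ideal gas at 298.15 K and 1 atm.

A Gibbs free energy of activation adds to the electronic barrier the changes in zero-point energy, thermal enthalpy and, times minus the temperature, entropy.

This reaction's barrier: 39.9 kcal/mol in electronic energy, 37.0 kcal/mol in free energy; the correction is -2.9 kcal/mol.

By itself the entropy term is -0.4 kcal/mol: on one molecule's way to the saddle point, translation and nearly all rotation stay as they were.

In the 491 reactions counted for this class the median correction is -2.2 kcal/mol, four in five from -2.9 kcal/mol to -1.4 kcal/mol; here it lies at the lower end of that range.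

Taking 2.2 kcal/mol off the electronic barrier of each of these reactions gave the one in free energy to within 0.8 kcal/mol in at least four cases in five: the margin to keep.

Here: 39.9 kcal/mol less 2.2 kcal/mol leaves 37.7 kcal/mol, against 37.0 kcal/mol computed: 0.7 kcal/mol apart, inside the margin. B3LYP-D3(BJ)/def2-SVP puts this step's electronic barrier too low: on the same geometries ωB97M-V/def2-TZVP gives 48.1 kcal/mol.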